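Question: how high is the barrier of the step `C[C:5]#[N+:7][CH2-:1].C[C:8]#[C:9]c1ccccc1>>C[C:5]1=[N:7][CH2:1][C:8](C)=[C:9]1c1ccccc1`, and which number does the word barrier stand for?

C5 carries a methyl group and is triply bonded to N7, which holds the formal positive charge. N7 also bears the methylene end C1, which holds the formal negative charge. In the other partner a triple bond joins C8, which carries a methyl group, to C9, which carries a phenyl group. Two bonds must form, C5-C9 and C1-C8. The product is drawn with a five-membered ring.

The step drawn here, read from left to right, is a 1,3-dipolar cycloaddition of a nitrile ylide to an alkyne.

The forecaster reasoned that the ylide would be a highly reactive partner with a small orbital gap to the alkyne. That should keep the intrinsic barrier low. The substituents on both alkyne carbons and the methyl group on C5 should push it up somewhat. The forecaster thought that the high-energy ylide and one alkyne bond would be traded for two new bonds and a carbon-nitrogen double bond with a release of heat.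

Now the answer, with its convention: the level is ωB97M-V/def2-TZVP//B3LYP-D3(BJ)/def2-SVP in the gas phase, the energies are given in electronic energy and a barrier is counted from the separated molecules, unless something else is named. The calculation gives a barrier that comes to 9.5 kcal/mol in electronic energy above the separated molecules at ωB97M-V/def2-TZVP//B3LYP-D3(BJ)/def2-SVP in the gas phase. The blind forecast of 9.0 kcal/mol for the barrier in electronic energy above the separated molecules at ωB97M-V/def2-TZVP//B3LYP-D3(BJ)/def2-SVP in the gas phase came out 0.5 kcal/mol too low, which counts as a hit.

The kind of energy comes first among the things that can be varied. The next entry is a barrier that comes to 10.1 kcal/mol in electronic energy with zero-point energy above the separated molecules at ωB97M-V/def2-TZVP//B3LYP-D3(BJ)/def2-SVP in the gas phase. Next comes a barrier that comes to 9.9 kcal/mol in enthalpy above the separated molecules at ωB97M-V/def2-TZVP//B3LYP-D3(BJ)/def2-SVP in the gas phase.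

The free energy of activation is the difference in free energy between the saddle point and the reactants in their standard state, the quantity that enters a rate expression. The harmonic treatment yields a barrier that comes to 22.1 kcal/mol in free energy (harmonic, 1 atm) above the separated molecules at ωB97M-V/def2-TZVP//B3LYP-D3(BJ)/def2-SVP in the gas phase. The treatment of the low modes brings a barrier that comes to 22.9 kcal/mol in free energy (low modes after Grimme, 1 atm) above the separated molecules at ωB97M-V/def2-TZVP//B3LYP-D3(BJ)/def2-SVP in the gas phase. The standard state then enters with a barrier that comes to 20.2 kcal/mol in free energy (harmonic, 1 M) above the separated molecules at ωB97M-V/def2-TZVP//B3LYP-D3(BJ)/def2-SVP in the gas phase. Its partner among the low-mode values is a barrier that comes to 21.0 kcal/mol in free energy (low modes after Grimme, 1 M) above the separated molecules at ωB97M-V/def2-TZVP//B3LYP-D3(BJ)/def2-SVP in the gas phase.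

The level of theory is the next thing to vary. Keeping the structures of the saddle point and of the minima on both sides as B3LYP-D3(BJ)/def2-SVP gave them, the barrier in electronic energy above the separated molecules in the gas phase is 6.7 kcal/mol at B3LYP-D3(BJ)/def2-SVP, 13.6 kcal/mol at B3LYP/6-31G(d), 8.5 kcal/mol at M06-2X/6-311+G(d,p), 7.0 kcal/mol at PBE0-D3(BJ)/def2-TZVP and 9.5 kcal/mol at ωB97M-V/def2-TZVP. Taking the first of these levels as the reference, from B3LYP-D3(BJ)/def2-SVP to B3LYP/6-31G(d)//B3LYP-D3(BJ)/def2-SVP the barrier, counted from the separated molecules, rises by 6.9 kcal/mol; both barriers are in electronic energy in the gas phase. In the same way, from B3LYP-D3(BJ)/def2-SVP to M06-2X/6-311+G(d,p)//B3LYP-D3(BJ)/def2-SVP the barrier, counted from the separated molecules, rises by 1.8 kcal/mol; both barriers are in electronic energy in the gas phase. For the remaining pair, from B3LYP-D3(BJ)/def2-SVP to PBE0-D3(BJ)/def2-TZVP//B3LYP-D3(BJ)/def2-SVP the barrier, counted from the separated molecules, moves by 0.3 kcal/mol: the two values count as about the same; both barriers are in electronic energy in the gas phase.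

The medium comes last among the settings of the barrier. Going from the gas phase to a conductor-like polarizable continuum model of toluene at B3LYP-D3(BJ)/def2-SVP, in electronic energy, raises the barrier, counted from the separated molecules, by 1.1 kcal/mol, and going from the gas phase to the SMD (solvation model based on density) continuum model of toluene at B3LYP-D3(BJ)/def2-SVP, in electronic energy, raises the barrier, counted from the separated molecules, by 2.1 kcal/mol. For the other solvent, going from the gas phase to a conductor-like polarizable continuum model of acetonitrile at B3LYP-D3(BJ)/def2-SVP, in electronic energy, raises the barrier, counted from the separated molecules, by 2.0 kcal/mol, and going from the gas phase to the SMD (solvation model based on density) continuum model of acetonitrile at B3LYP-D3(BJ)/def2-SVP, in electronic energy, raises the barrier, counted from the separated molecules, by 2.4 kcal/mol.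

The step leads on to its product. The step has a reaction energy that comes to -94.8 kcal/mol in electronic energy between the separate, relaxed molecules of the two sides at ωB97M-V/def2-TZVP//B3LYP-D3(BJ)/def2-SVP in the gas phase. The blind forecast of -62.0 kcal/mol for the reaction energy in electronic energy between the separate, relaxed molecules of the two sides at ωB97M-V/def2-TZVP//B3LYP-D3(BJ)/def2-SVP in the gas phase came out 32.8 kcal/mol too high. The path has a reaction energy that comes to -90.1 kcal/mol in electronic energy between the minima at the two ends of the path at ωB97M-V/def2-TZVP//B3LYP-D3(BJ)/def2-SVP in the gas phase. The geometry's own level has a reaction energy that comes to -83.6 kcal/mol in electronic energy between the minima at the two ends of the path at B3LYP-D3(BJ)/def2-SVP in the gas phase.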